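On seeing `C=[C:2]([C:3](=O)O)[C@@H:6](C)[O:4]O>>C=[C:2]=[CH:6]C.O=[C:3](O)[O:4]O`, the forecaster thought of a fragmentation in which C2, C3, O4 and C6 would form a ring of four atoms.

What must change in the drawn structures? C2 carries a methylene end by a double bond, the carboxyl carbon C3 and the carbon C6. C6 carries a methyl group, a hydrogen and O4, the inner oxygen of the peroxide group. On the product side C3 is bonded to O4 in `O=[C:3](O)[O:4]O`, while C2 and C6 stand in the allene `C=[C:2]=[CH:6]C`. One bond forms, C3-O4. Two bonds break, C3-C2 and C6-O4. C6-C2 rises to a double bond.

How high should such a step lie? The forecaster reasoned that shifts through four centres would be electronically unfavourable. It argued that the step would pay for both cleavages before much bonding to O4 came back. The forecaster thought that the carboxyl group would help somewhat, since its carbonyl could accept electron density as C3 moved from carbon to oxygen. The weak oxygen-oxygen linkage was thought to make O4 a willing new partner. The forecaster mistakenly thought that the developing allene would gain a little from conjugation with the terminal double bond; an allene's π bonds are perpendicular and do not conjugate with each other. Even so, the forecaster concluded that these aids would leave a costly step, with a tight ring and two bonds largely broken. From these considerations the forecaster guessed a figure for the barrier.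

What should the saddle point look like? The forecaster reasoned that both breaking bonds should be stretched substantially, since the forming C3-O4 contact would start far apart in a tight ring. The forecaster expected C3-C2 to be somewhat longer than C6-O4 at the saddle point. The forecaster judged that the whole arrangement would stand roughly midway between reactant and products.

Now the height of the step. The level is ωB97M-V/def2-TZVP//B3LYP-D3(BJ)/def2-SVP in the gas phase and the energies are given in electronic energy, unless something else is named; a barrier is counted from the minimum at the reactant end of the path. The calculation gives a barrier of 77.7 kcal/mol in electronic energy above the minimum at the reactant end of the path at ωB97M-V/def2-TZVP//B3LYP-D3(BJ)/def2-SVP in the gas phase. The blind forecast of 46.0 kcal/mol for the barrier in electronic energy above the minimum at the reactant end of the path at ωB97M-V/def2-TZVP//B3LYP-D3(BJ)/def2-SVP in the gas phase was 31.7 kcal/mol too low. For the step as a whole the calculation has a reaction energy in electronic energy between the minima at the two ends of the path at ωB97M-V/def2-TZVP//B3LYP-D3(BJ)/def2-SVP in the gas phase that comes to 25.2 kcal/mol.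

What happens to the carbon-carbon bond that breaks? The path starts from C3-C2 at 1.49 Å at the reactant end of the path and passes through C3-C2 at 1.75 Å at the transition state. The forecast of 2.10 Å for C3-C2 was 0.35 Å too long.

And the carbon-oxygen bond that breaks? Its path runs from C6-O4 at 1.43 Å at the reactant end of the path to C6-O4 at 2.35 Å at the transition state. The forecast of 2.00 Å for C6-O4 was 0.35 Å too short.

What of the new bond? The optimised structure has C3-O4 at 1.50 Å, and the path ends with C3-O4 at 1.34 Å at the product end of the path.

Which motion carries the molecule across the saddle point? The crossing comes with a single imaginary frequency of 425i cm-1. Of the stretching of the three forming and breaking bonds in the imaginary mode, C3-C2 makes up 84%.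

How far has each bond come in electronic terms? By bond order is meant the Wiberg bond order in the IAO basis, by charge the IAO charge, at B3LYP-D3(BJ)/def2-SVP. The new bond shows a C3-O4 bond order of 0.77 at the transition state, and C3-O4 has covered 72% of the way to its product bond order. The breaking carbon-carbon bond shows a C3-C2 bond order of 0.58, and C3-C2 has covered 42% of the way to its product bond order. The breaking carbon-oxygen bond shows a C6-O4 bond order of 0.15, and C6-O4 has covered 84% of the way to its product bond order. The guess that both cleavages would come before much bonding to O4 does not hold: C3-O4 has come further than C3-C2. On average the three forming and breaking bonds stand at 66% of their change in bond order, with a synchronicity of 0.82 at the transition state. The path has a single stage, and along the path C6-O4 changes before C3-C2.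

Where, then, does the saddle point stand between the two ends of the path? The blind forecast that the transition state would be central does not hold: the saddle point is late.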